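Which bonds have to be made and which broken can be read from the labels of `C=[CH:1][CH:7]([OH:9])[NH2:3].O=[C:2]=[NH:8]>>[O:9]=[CH:7][NH2:3].C=[CH:1][C:2](=O)[NH2:8]`: C1-C2 and H9-N8 form, while C7-C1 and O9-H9 break. What is called its class here: steps of two public data sets, computed anew, whose bonds form, break and change in order between the same elements and in the same pattern as this one's.

One reactant, `C=[CH:1][CH:7]([NH2:3])[OH:9]`, is a chain of three carbons. Its saturated end carbon, C7, carries four substituents: a hydrogen, a hydroxyl group made up of O9 and H9, an amino group on N3, and a vinyl group attached through C1. C1 bears one hydrogen and a double bond to a terminal methylene carbon. The other reactant, `[NH:8]=[C:2]=O`, is isocyanic acid. Its central carbon, C2, has two double bonds, one to oxygen and one to N8, and N8 bears one hydrogen of its own. No atom in either reactant carries a formal charge.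

C1 is the carbon that changes partner: C7-C1 breaks and C1-C2 forms, and the vinyl group passes whole from C7 to C2. The double bond of that vinyl group is drawn on both sides of the arrow, as is the double bond between C2 and its oxygen. H9 changes partner as well, passing from O9 to N8. N8-C2 drops to a single bond, and C7-O9 rises to a double bond. C7-N3 is drawn single on both sides.

What is new is a pair of amides: formamide, `[NH2:3][CH:7]=[O:9]`, in which C7 now bears a hydrogen, the amino group on N3 and a double bond to O9, and acrylamide, `C=[CH:1][C:2]([NH2:8])=O`, in which the new C1-C2 bond joins the vinyl group to a carbonyl carbon and N8 now bears two hydrogens. At the saddle point, six of the seven named atoms, C1, C2, N8, H9, O9 and C7, form a ring, and C7-N3 lies outside it.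

On geometries from B3LYP-D3(BJ)/def2-SVP throughout: electronic energies in the gas phase, with barriers from the separated molecules. Between M06-2X/def2-TZVP and ωB97M-V/def2-TZVP this step's barrier moves by +0.8 kcal/mol: from 46.2 kcal/mol to 47.0 kcal/mol. In its class, 130 steps computed alike, the same change comes to +0.6 kcal/mol in the median and to between -0.6 kcal/mol and +1.4 kcal/mol in eight of ten: this step lies inside that span. What to allow for on a next step of this class computed alike: 1.2 kcal/mol around the barrier at M06-2X/def2-TZVP with the class's median added, as in eight of ten or more of these steps. For this step the sum is 46.8 kcal/mol and the barrier at ωB97M-V/def2-TZVP 47.0 kcal/mol: 0.2 kcal/mol apart, within the allowance; without the median added the miss is 0.8 kcal/mol; this step is one of the 130 steps counted.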